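`F[C:9](=[CH2:5])[CH:2]=[O:3].CCO[CH:4]=[CH2:1]`

Bonds to make and break, at C5, C4, O3 and C1, in the step as drawn: `F[C:9](=[CH2:5])[CH:2]=[O:3].CCO[CH:4]=[CH2:1]>>CCO[C@@H:4]1[CH2:5][C:9](F)=[CH:2][O:3][CH2:1]1`.

The step drawn here, read from left to right, is a hetero-Diels-Alder reaction of a heterodiene with an alkene.

On the left, the heterodiene is `[CH2:5]=[C:9](F)[CH:2]=[O:3]`, an unsaturated aldehyde: C5 is a methylene end double-bonded to C9, C9 carries fluorine and is singly bonded to C2, and C2 is the aldehyde carbon, double-bonded to O3 and carrying one hydrogen. The alkene is `[CH2:1]=[CH:4]OCC`, ethyl vinyl ether: C4 carries the ethoxy group and one hydrogen, and C1 is its methylene end. On the right stands one molecule, `CCO[C@H:4]1[CH2:1][O:3][CH:2]=[C:9](F)[CH2:5]1`, with a six-membered ring of five carbons and one oxygen. Two bonds form: C5-C4 joins the methylene end of the heterodiene to the ethoxy-bearing carbon, and O3-C1 joins the aldehyde oxygen to the methylene end of the alkene. Three double bonds are gone: C5-C9 drops to a single bond, C2-O3 drops to a single bond, and C4-C1 drops to a single bond. C9-C2 rises to a double bond, with fluorine on C9 and hydrogen on C2. C4 comes out as a stereocentre, drawn as one configuration.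

Each reaction energy is taken between the separate, relaxed molecules of the two sides; the comparison is of electronic energies in the gas phase; one set of geometries, optimised at B3LYP-D3(BJ)/def2-SVP, serves both levels. The reaction energy of this step is -25.4 kcal/mol at B3LYP-D3(BJ)/def2-SVP, -19.1 kcal/mol at B3LYP-D3(BJ)/def2-TZVP; that is a shift of +6.3 kcal/mol. Among the 174 steps counted for this class, the same change of level shifts the reaction energy by +7.1 kcal/mol in the median, by +6.6 kcal/mol to +7.9 kcal/mol in eight of ten; this step, one of those counted, lies under that span. For a further step in this class, add 7.1 kcal/mol to the value at B3LYP-D3(BJ)/def2-SVP, and the result estimates that step's reaction energy at B3LYP-D3(BJ)/def2-TZVP, allowing 0.8 kcal/mol, as far as that span reaches from the median; such a margin covers the move from one level to the other and says nothing of the error left at the second. For this step the rule yields -25.4 kcal/mol plus 7.1 kcal/mol, that is -18.3 kcal/mol, where B3LYP-D3(BJ)/def2-TZVP gives -19.1 kcal/mol; the two values lie 0.8 kcal/mol apart, inside the margin; a step beyond the span's end nearer the median can still lie inside the margin, which is the span's longer side.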